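I start with the drawing of the methyl member: `C/[N+:5]([CH2-:2])=[CH:8]/C.CS[C:7]#[C:9]C>>CS[C:7]1=[C:9](C)[C@H:8](C)[N:5](C)[CH2:2]1`. On the alkyne, C7 carries a sulfur with its own methyl group, and C9 carries a methyl group. The other molecule has a chain of three atoms: C2, N5 and C8. N5 bears a methyl group and the formal positive charge. C2 is a methylene end with the formal negative charge. C8 is double-bonded to N5.

All five members share this frame. Two bonds form: C8-C9 and C2-C7. The product is a ring of five atoms: N5, C2, C7, C9 and C8. C9-C7 is drawn triple in the alkyne and double in the product, and N5-C8 goes from double to single.

What differs? One place only: the group on C8. It is methyl, vinyl, hydrogen, acetyl or ethyl. The alkyne stays the same throughout. The varied group sits directly on a reacting atom, right beside the new bond C8-C9.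

I sort the members as drawn. In the methyl and ethyl members, a saturated carbon is joined to C8. In the vinyl member, C8 is joined to a carbon of a carbon-carbon double bond. In the acetyl member, `[CH2-:2]/[N+:5](C)=[CH:8]\[C:1](C)=O`, C8 is joined to C1, the carbon of a carbonyl group. In the hydrogen member, `[CH2:8]=[N+:5]([CH2-:2])C`, C8 is a second methylene end.

How high is each barrier? I fix the convention now. The setting, unless another is named: electronic energy, ωB97M-V/def2-TZVP//B3LYP-D3(BJ)/def2-SVP, the gas phase, with a barrier measured from the separated molecules. I take the methyl and vinyl members as a pair. The barrier in electronic energy above the separated molecules at ωB97M-V/def2-TZVP//B3LYP-D3(BJ)/def2-SVP in the gas phase for the methyl member, 0.2 kcal/mol, and that for the vinyl member, -0.8 kcal/mol, are about the same. Next I write down a -1.5 kcal/mol barrier in electronic energy above the separated molecules at ωB97M-V/def2-TZVP//B3LYP-D3(BJ)/def2-SVP in the gas phase for the hydrogen member. I turn to the acetyl and ethyl members. The barrier in electronic energy above the separated molecules at ωB97M-V/def2-TZVP//B3LYP-D3(BJ)/def2-SVP in the gas phase for the ethyl member, 0.4 kcal/mol, is lower than that for the acetyl member, 5.5 kcal/mol. Across the five, the calculation finds a range of 7.0 kcal/mol between the lowest and the highest value of the barrier in electronic energy above the separated molecules at ωB97M-V/def2-TZVP//B3LYP-D3(BJ)/def2-SVP in the gas phase in the series.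

Now the two new bonds. The bond orders are of Wiberg's kind, in the IAO basis, at B3LYP-D3(BJ)/def2-SVP. How far has each come at the saddle point? The transition state is early in all five members. I check the bonds one member at a time. C8-C9 and C2-C7 are about equally far along at the transition state of the methyl member, and C8-C9 and C2-C7 are about equally far along at the transition state of the ethyl member. Then the bare methylene end: at the transition state of the hydrogen member, C8-C9 and C2-C7 are about equally far along. For the vinyl member I write both figures down: C8-C9 stands at 17% of its change in bond order at the transition state of the vinyl member, and C2-C7 stands at 23% of its change in bond order. I do that for the acetyl member too: C8-C9 stands at 20% of its change in bond order at the transition state of the acetyl member, and C2-C7 stands at 26% of its change in bond order.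

I move on to one further quantity, the energy of the whole reaction, and I go member by member. I start with a reaction energy for the methyl member of -85.4 kcal/mol in electronic energy between the separate, relaxed molecules of the two sides at ωB97M-V/def2-TZVP//B3LYP-D3(BJ)/def2-SVP in the gas phase. Then comes a reaction energy for the vinyl member of -82.5 kcal/mol in electronic energy between the separate, relaxed molecules of the two sides at ωB97M-V/def2-TZVP//B3LYP-D3(BJ)/def2-SVP in the gas phase. Beside it I put a reaction energy for the hydrogen member of -87.1 kcal/mol in electronic energy between the separate, relaxed molecules of the two sides at ωB97M-V/def2-TZVP//B3LYP-D3(BJ)/def2-SVP in the gas phase. The carbonyl case has a reaction energy for the acetyl member of -71.5 kcal/mol in electronic energy between the separate, relaxed molecules of the two sides at ωB97M-V/def2-TZVP//B3LYP-D3(BJ)/def2-SVP in the gas phase. I note as well a reaction energy for the ethyl member of -86.4 kcal/mol in electronic energy between the separate, relaxed molecules of the two sides at ωB97M-V/def2-TZVP//B3LYP-D3(BJ)/def2-SVP in the gas phase.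

Does the reaction energy go along with the barrier here?

Among the five members, in five of the six pairs that differ in both, the lower barrier in electronic energy above the separated molecules at ωB97M-V/def2-TZVP//B3LYP-D3(BJ)/def2-SVP in the gas phase goes with the lower reaction energy between the separate, relaxed molecules of the two sides, in the other one with the higher; in one further pair the barrier differs though the reaction energy does not.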